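Question: in the step `c1cc([C:5](COC/[CH:2]=[CH:9]/[CH:8]=[CH2:3])=[CH2:7])co1>>c1cc([C@:5]23COC[C@H:2]2[CH:9]=[CH:8][CH2:3][CH2:7]3)co1`, which bonds are new on the product side, which are gone, and what stands at the reacting atoms?

C5 carries a furan ring, joined through one of that ring's carbons, and a methylene group that leads through an ether oxygen and a second methylene group to C2. C5 is double-bonded to C7, a terminal methylene carbon. C2 and C9 each bear one hydrogen and are linked by a double bond. C9 is bonded to C8, and C8 is double-bonded to the terminal methylene carbon C3.

The step drawn here, read from left to right, is an intramolecular Diels-Alder reaction.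

The reactant is an open-chain ether with a conjugated diene, C2 through C3, on one arm and an alkene bearing the furan ring, C5 and C7, on the other. The product is a bicyclic ether. Two bonds form: C3-C7 and C2-C5. C9-C2, C3-C8 and C7-C5 each drop to a single bond, and C8-C9 rises to a double bond. C2, C9, C8, C3, C7 and C5 make up a six-membered carbocycle. The ether chain and the oxygen lie in a five-membered ring, and the two rings share C2-C5. In the product, C5 is bonded to four carbons: C2, C7, a furan carbon and a methylene carbon of the ether chain. C2 keeps one hydrogen and is bonded to C5, C9 and the other methylene carbon.

A reaction energy is the difference between the reactant and the product, each at its lowest located minimum; the comparison is of electronic energies in the gas phase; the geometries come from B3LYP-D3(BJ)/def2-SVP and stay the same at both levels. At B3LYP-D3(BJ)/def2-SVP this step's reaction energy is -33.0 kcal/mol; at ωB97M-V/def2-TZVP it is -37.7 kcal/mol; that is a shift of -4.7 kcal/mol. Among the 360 steps counted for this class, the median shift is -3.7 kcal/mol, with eight of ten between -4.9 kcal/mol and -2.0 kcal/mol; this step is among those counted and lies inside that span. For a further step in this class, take 3.7 kcal/mol off the value at B3LYP-D3(BJ)/def2-SVP, and the result estimates its reaction energy at ωB97M-V/def2-TZVP, allowing 1.7 kcal/mol, that span's farthest reach from its median; that margin is on the change of level alone. This step by the rule: -33.0 kcal/mol less 3.7 kcal/mol comes to -36.7 kcal/mol; the calculation at ωB97M-V/def2-TZVP has -37.7 kcal/mol; the difference, 1.0 kcal/mol, is inside the margin.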